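`C[S@:5]([CH2:1][CH3:3])=[N:2]S(=O)(=O)C(F)F`

Notes for later. Start with the groups in the reactant: S5 carries a methyl group, an ethyl group and a double bond to N2, and N2 carries a difluoromethylsulfonyl group, whose own sulfur has two oxygens on it. The ethyl group is attached through its methylene carbon, C1; its terminal methyl carbon, C3, holds H3 and two other hydrogens.

The step as drawn: `C[S@:5]([CH2:1][CH3:3])=[N:2]S(=O)(=O)C(F)F>>[CH2:3]=[CH2:1].C[S:5][NH:2]S(=O)(=O)C(F)F`.

The step drawn here, read from left to right, is a syn elimination of a sulfilimine over five centres, the nitrogen taking the beta hydrogen, giving an alkene and a sulfenamide.

One neutral molecule goes in, drawn with no formal charges, and two neutral molecules come out. S5 is a stereocentre in the reactant, with methyl, ethyl, N2 and a lone pair around it. The five centres are H3, C3, C1, S5 and N2. On the carbon side, H3-C3 breaks and C1-S5 breaks, and C3-C1 rises to a double bond. On the other side, H3-N2 forms, and the sulfur-nitrogen bond is drawn double in the reactant and single in the product. New in the products: ethene, with C1 and C3 each a methylene end; S5 with only its methyl group and a single bond to N2; N2 bearing the former H3, S5 and the sulfonyl group.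

Measured from the reactant at its lowest located minimum, the two barriers share one level, B3LYP-D3(BJ)/def2-SVP, which also gave geometries and harmonic frequencies; the gas counts as ideal, 1 atm, 298.15 K; in this class one molecule passes through the saddle point. From electronic to Gibbs free energy a barrier adds three changes: zero-point energy, thermal enthalpy, and entropy times minus the temperature. On this step a correction of -4.2 kcal/mol links the electronic barrier, 25.0 kcal/mol, to the barrier in free energy, 20.8 kcal/mol. One molecule keeps its translation and nearly all its rotation: the entropy term alone comes to -0.2 kcal/mol. Counted over 95 of the class's steps, the correction has a median of -3.6 kcal/mol; the middle four fifths reach from -4.2 kcal/mol to -3.1 kcal/mol; the step told here lies at the lower end of that range. Taking 3.6 kcal/mol off the electronic barrier of each of these steps gave the one in free energy to within 0.6 kcal/mol in at least four cases in five: the margin to keep. Applied here the rule yields 21.4 kcal/mol, the calculation 20.8 kcal/mol; that leaves 0.6 kcal/mol, which is inside the margin. With the geometries unchanged, a better level, ωB97M-V/def2-TZVP, gives this step an electronic barrier of 36.9 kcal/mol.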